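The methyl member is `Br[C:6]#[N+:1][O-:9].C[C:5]1=[CH:4]CCC1=O>>C[C@@:5]12C(=O)CC[C@@H:4]1[C:6](Br)=[N:1][O:9]2`, and the methoxycarbonyl member is `Br[C:6]#[N+:1][O-:9].COC(=O)[C:5]1=[CH:4]CCC1=O>>COC(=O)[C@@:5]12C(=O)CC[C@@H:4]1[C:6](Br)=[N:1][O:9]2`.

As drawn, from left to right, either reaction is a 1,3-dipolar cycloaddition of a nitrile oxide to an alkene.

The nitrile oxide is the same in the methyl member and the methoxycarbonyl member: a chain of C6, N1 and O9, with bromine on C6, a triple bond C6-N1, a formal positive charge on N1 and a formal negative charge on O9. The alkene partner in each is a five-membered ring ketone with the ring double bond C4-C5: C5 is bonded to the ketone carbon, and C4 carries a hydrogen and is bonded to a ring methylene. In both reactions two bonds form, C6-C4 and O9-C5, and these join the ends of the three-atom chain to the two alkene carbons. No bond breaks as drawn; C4-C5 drops to a single bond, and C6-N1 is drawn double in the product. The one change lies on C5, an atom that gains a bond: the methyl member carries a methyl group there, the methoxycarbonyl member an ester group joined to C5 through its carbonyl carbon. Each product is a bicycle in which a new ring of five atoms, O9, N1, C6, C4 and C5, shares C4-C5 with the ketone ring. In it C6 keeps the bromine, and C5 bears O9, the ketone carbon, C4 and the varied group.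

The geometries come from B3LYP-D3(BJ)/def2-SVP for both kinds of energy, the harmonic frequencies from the same level; the barriers are told at B3LYP-D3(BJ)/def2-SVP, in the gas phase, all of them; both members' barriers are counted from the separated molecules; which barrier is the lower is said only for gaps over 1.0 kcal/mol; 298.15 K and 1 atm, ideal gas, are the conditions of the free energies; two freely moving molecules have become one body at the saddle point, which trades translation and rotation for vibration, and the free energy counts this trade where the electronic energy does not. The methyl member comes to a barrier of 5.3 kcal/mol in electronic energy, the methoxycarbonyl member to one of 3.3 kcal/mol, a gap of 2.0 kcal/mol with the methoxycarbonyl member as the lower. The methyl member's barrier stands at 18.1 kcal/mol and the methoxycarbonyl member's at 16.8 kcal/mol in free energy; the gap is 1.3 kcal/mol, and the lower barrier is the methoxycarbonyl member's. The methyl member's barrier moves by +12.8 kcal/mol from electronic energy to free energy, the methoxycarbonyl member's by +13.5 kcal/mol: the gap (the methoxycarbonyl member's barrier less the methyl member's) goes from -2.0 kcal/mol to -1.3 kcal/mol and so moves by 0.7 kcal/mol. Among 781 counted pairs that 884 reactions of the class form, by size, the median move is 13.0 kcal/mol for a barrier and 0.4 kcal/mol for a gap, and eight gaps of ten move by 0.8 kcal/mol or less; among the 445 pairs with a called gap in electronic energy the order is the same in free energy for 367, the other way round for none and too close to call for 78; the count holds this pair too. With a further pair of the class in view, take the gap in electronic energy as the estimate of the gap in free energy, usually to within 0.8 kcal/mol; a barrier by itself moves by 13.0 kcal/mol in the median, at least twice as far as a gap (0.4 kcal/mol); how true the harmonic treatment is lies outside these numbers. This pair's gap moves by 0.7 kcal/mol, within the 0.8 kcal/mol that eight of ten keep; the order of the two holds, with the methoxycarbonyl member the lower in electronic energy as in free energy.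

How often such an estimate holds was counted on some computed cases of the class; for further cases it may hold less often.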